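`COC(=O)O[C:7]1=[CH:9][C@:3](C)([C:2](C)=O)[CH:6]=[CH:5]1`

A: C3 carries a methyl group and an acetyl group, the acetyl bound through its carbonyl carbon C2. Its ring neighbours are C9 and C6. C9 is double-bonded to C7, which bears the oxygen of the carbonate group, and C6 is double-bonded to C5.

B: And the reaction as drawn?

A: Here it is: `COC(=O)O[C:7]1=[CH:9][C@:3](C)([C:2](C)=O)[CH:6]=[CH:5]1>>COC(=O)O[C:7]1=[CH:5][CH:6]=[C:3](C)[C@H:9]1[C:2](C)=O`. As drawn, from left to right, this step is a [1,5]-sigmatropic shift of an acyl group around a cyclopentadiene ring.

B: Which bonds does the drawing change?

A: C2-C9 forms and C2-C3 breaks. C3-C6 and C7-C5 rise to double bonds, while C9-C7 and C5-C6 drop to single bonds.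

B: What picture came from the structures alone?

A: The forecaster pictured C2 bridging C3 and C9 in a single transition state.

B: Would one of the two bonds lead?

A: The forecaster reasoned that neither bond would clearly lead, so it expected the two to change together.

B: And the position of that transition state?

A: The forecaster reasoned that the neighbouring positions of C3 and C9 and a balanced energy would put it near the middle of the path.

B: Any stop on the way?

A: The forecaster expected one continuous stage with no hidden intermediate, since bridging acyl groups should slide smoothly.

B: And the height?

A: The forecaster judged that the barrier would be accessible but not facile. It argued that the enol carbonate on C7 would help the bridged transition state.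

B: Then on to the calculation.

A: What follows is electronic energy at B3LYP-D3(BJ)/def2-SVP in the gas phase wherever nothing else is named, with each barrier counted from the minimum at the reactant end of the path. Charges are IAO charges and bond orders are Wiberg bond orders in the IAO basis. Watch C2 between C3 and C9: at 25% of the stretch of the path in which the bonds change the electronic energy at B3LYP-D3(BJ)/def2-SVP in the gas phase is 15.8 kcal/mol above the minimum at the reactant end of the path, with C2-C9 at 2.20 Å (bond order 0.08), C2-C3 at 1.64 Å (0.81).

B: Where does the transition state lie?

A: The transition state comes at 54% of the stretch of the path in which the bonds change. Look again at C2: at 54% of the stretch of the path in which the bonds change the electronic energy at B3LYP-D3(BJ)/def2-SVP in the gas phase is 26.5 kcal/mol above the minimum at the reactant end of the path, with C2-C9 at 1.96 Å (bond order 0.37), C2-C3 at 1.96 Å (0.41). The blind forecast that the transition state would be central holds: the two forming and breaking bonds have made 48% of their change in bond order at the transition state, on average: by that measure (under 40% early, over 60% late) it is central; where it lies on the way, in per cent of the stretch, is another measure.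

B: Do the two bonds change together or one after the other?

A: The blind forecast that the two bonds would change together along the path is left without a verdict here. As for the shape of the path, the forecast that the path would run in one stage holds: the path runs in one stage.

B: How high is the barrier?

A: The calculation gives a barrier of 30.0 kcal/mol in electronic energy above the minimum at the reactant end of the path at ωB97M-V/def2-TZVP//B3LYP-D3(BJ)/def2-SVP in the gas phase. Beside it stands a barrier of 26.5 kcal/mol in electronic energy above the minimum at the reactant end of the path at B3LYP-D3(BJ)/def2-SVP in the gas phase. The blind forecast of 30.0 kcal/mol for the barrier in electronic energy above the minimum at the reactant end of the path at B3LYP-D3(BJ)/def2-SVP in the gas phase lies 3.5 kcal/mol over the calculated value.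

B: And what remains?

A: At 54% of the stretch of the path in which the bonds change the path is not yet at its end: the energy there lies 28.6 kcal/mol above the minimum at the product end of the path. The step has a reaction energy in electronic energy between the minima at the two ends of the path at B3LYP-D3(BJ)/def2-SVP in the gas phase that comes to -2.1 kcal/mol.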